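`FC(F)(F)[C:6]#[N+:1][O-:9].CO/[CH:7]=[CH:2]/[N+](=O)[O-]`

The ring of atoms in which the bonds change has five members: C6, N1 and O9 from one molecule, C7 and C2 from the other. The three-atom part belongs to `FC(F)(F)[C:6]#[N+:1][O-:9]`, trifluoroacetonitrile oxide. In this molecule C6 is triply bonded to N1, N1 bears a formal positive charge, and O9, singly bonded to N1, bears a formal negative charge. The trifluoromethyl group sits on C6 and is the sole substituent of the three-atom unit.

The two-atom part belongs to `CO/[CH:7]=[CH:2]/[N+](=O)[O-]`, an alkene with one substituent at each carbon. C7 carries a hydrogen and the methoxy group, attached through its oxygen. C2 carries a hydrogen and the nitro group, attached through its nitrogen. As drawn, the methoxy and nitro groups stand on opposite sides of the C2-C7 double bond.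

Two bonds form in this step: C6-C2 joins the carbon end of the three-atom unit to the nitro-bearing carbon, and O9-C7 joins its oxygen end to the methoxy-bearing carbon. C6-N1 drops to a double bond, and C2-C7 drops to a single bond.

Every atom of both molecules is kept in the product, `CO[C@@H:7]1[O:9][N:1]=[C:6](C(F)(F)F)[C@H:2]1[N+](=O)[O-]`. Its five-membered ring runs from C7 through O9, N1, C6 and C2 and back to C7. N1 and O9 carry no formal charge in this ring. The trifluoromethyl group remains on C6, a ring carbon doubly bonded to N1. The nitro group remains on C2, the ring carbon next to C6. The methoxy group remains on C7, which is also bonded to the ring oxygen O9 and so carries two oxygen atoms. C2 and C7 each keep their hydrogen and are drawn as stereocentres.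

This reaction's class has a card, which rests on 37 reactions of our own computing; each is, as drawn, a 1,3-dipolar cycloaddition of a nitrile oxide to an alkene, and has a path that joins its two ends; all of them pair a nitrile oxide with an (E)-1,2-disubstituted alkene, and have 13 to 16 non-hydrogen atoms in all. The level is ωB97M-V/def2-TZVP//B3LYP-D3(BJ)/def2-SVP in the gas phase, the energies are electronic, and a barrier counts from the separated molecules. From 8.7 kcal/mol to 14.1 kcal/mol run the middle eight tenths of the card's barriers; the median of all is 11.5 kcal/mol. How far such an estimate carries, the members show: left out in turn and given the median of the others, they are missed by 1.8 kcal/mol on the mean; for 65% of them the estimate lies within two kcal/mol. For this reaction the estimate, the median of the other members, is 11.5 kcal/mol. Its calculated barrier is 12.0 kcal/mol. This barrier lies inside the span in which eight of ten of the card's barriers lie. The estimate is 0.5 kcal/mol too low; this miss is smaller than the card's mean error, 1.8 kcal/mol. At the saddle point, C6-C2: between 2.10 Å and 2.23 Å in eight of ten of the card's reactions, 2.19 Å by the card's estimate, 2.18 Å in the calculation; O9-C7: between 2.22 Å and 2.42 Å in eight of ten of the card's reactions, 2.31 Å by the card's estimate, 2.48 Å in the calculation. Judged by how far the bond changes have come, the transition state is early.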